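The bonds to be made and broken are read off the labelled reaction `COC(=O)[C@@]1(CO)C[C@:3]2(C)[N:2]=[CH:4][C@H:1]1[N:7]=[N:6]2>>COC(=O)[C@@]1(CO)C[C:3](C)=[N:2][CH:4]=[CH:1]1.[N:7]#[N:6]`. As drawn, from left to right, this step is a retro-Diels-Alder loss of dinitrogen from the bicyclic adduct of an azine and an alkene. Two bonds break, C3-N6 and N7-C1, and each of them joins a ring carbon to one atom of a nitrogen-nitrogen unit. No new bond joins two atoms that stand apart in the reactant. The reactant, `COC(=O)[C@@]1(CO)C[C@:3]2(C)[N:2]=[CH:4][C@H:1]1[N:7]=[N:6]2`, is a bicyclic molecule with C3 and C1 at its bridgeheads. Three bridges of two atoms each link these bridgeheads: N2 and C4, joined by a double bond; N6 and N7, also joined by a double bond; and a methylene group bonded to a carbon that carries a methyl ester group and a hydroxymethyl group. C3 bears a methyl group, the methylene group, N2 and N6. C1 bears one hydrogen, C4, N7 and the ester-bearing carbon. C4 bears one hydrogen. On the product side stand two molecules. One is dinitrogen, `[N:7]#[N:6]`, built from N6 and N7, and in it N6-N7 rises to a triple bond. The other is `COC(=O)[C@]1(CO)[CH:1]=[CH:4][N:2]=[C:3](C)C1`, a six-membered ring with N2 as its one ring nitrogen. In this ring C3-N2 rises to a double bond, C4-N2 drops to a single bond, and C1-C4 rises to a double bond. C3 and C1 are stereocentres in the reactant, and the ester-bearing carbon is the one stereocentre of the ring product.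
Reaction energies are differences between the separate, relaxed molecules of the two sides; the comparison is of electronic energies in the gas phase; the geometries come from B3LYP-D3(BJ)/def2-SVP and stay the same at both levels. This step's reaction energy reads -38.9 kcal/mol at B3LYP/def2-SVP and -32.8 kcal/mol at B3LYP-D3(BJ)/def2-SVP; the shift is +6.1 kcal/mol. Within the class, over 538 counted steps, the same change of level shifts the reaction energy by +5.4 kcal/mol in the median, by +4.8 kcal/mol to +5.9 kcal/mol in eight of ten; among those counted, this step lies over that span. On a further step of the class, add 5.4 kcal/mol to its reaction energy at B3LYP/def2-SVP to estimate the one at B3LYP-D3(BJ)/def2-SVP, usually to within 0.6 kcal/mol (how far the span above reaches from its median); what the margin covers is the shift's spread among the counted steps, not the error of either level. Applied to this step, the rule turns -38.9 kcal/mol into -33.5 kcal/mol (plus 5.4 kcal/mol); at B3LYP-D3(BJ)/def2-SVP the calculation gives -32.8 kcal/mol; 0.7 kcal/mol apart, outside the margin.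

How often such an estimate holds was counted on some computed cases of the class; for further cases it may hold less often.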